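Which bonds have to be made and broken in `C[c:7]1nc[cH:1][n:5][n:9]1.c1cncc([C:8]#[CH:6])c1>>C[c:7]1nc[cH:1][c:8](-c2cccnc2)[cH:6]1.[N:5]#[N:9]`? C7-C6 and C1-C8 form, and C7-N9 and N5-C1 break. The six-membered ring of `C[c:7]1nc[cH:1][n:5][n:9]1` gives up N5 and N9, which leave as `N#N`, while C6 and C8 of the alkyne `C#Cc1cccnc1` take their place in the six-membered ring of `Cc1cc(-c2cccnc2)ccn1`.

The step drawn here, read from left to right, is a Diels-Alder reaction of a triazine or pyridazine with an alkyne in which dinitrogen leaves in the same kinetic step. From the saddle point the path followed at this level leads down to the aromatic ring and dinitrogen and passes the bicyclic adduct's geometry without stopping at a minimum.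

Where does a number for this step come from? The saddle point and the minima on both sides were optimised at B3LYP-D3(BJ)/def2-SVP, and each other level named below is a single point on those geometries. How high is the barrier at the geometry's own level, and how far does the number differ when the energy alone is taken at another level? What do the two sides of the reaction come to at each of them?

For all that comes, energies are given in electronic energy at B3LYP-D3(BJ)/def2-SVP in the gas phase and a barrier is counted from the separated molecules, unless something else is named. The step itself has a barrier of 20.5 kcal/mol in electronic energy above the separated molecules at B3LYP-D3(BJ)/def2-SVP in the gas phase.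

On the same saddle point, the first single point brings a barrier of 21.4 kcal/mol in electronic energy above the separated molecules at M06-2X/6-31G(d)//B3LYP-D3(BJ)/def2-SVP in the gas phase. A second functional, with the first of its two basis sets, brings a barrier of 17.3 kcal/mol in electronic energy above the separated molecules at PBE0-D3(BJ)/def2-SVP//B3LYP-D3(BJ)/def2-SVP in the gas phase. Changing the basis set of that functional yields a barrier of 19.4 kcal/mol in electronic energy above the separated molecules at PBE0-D3(BJ)/def2-TZVP//B3LYP-D3(BJ)/def2-SVP in the gas phase. A third functional opens with a barrier of 23.9 kcal/mol in electronic energy above the separated molecules at ωB97X-D/def2-SVP//B3LYP-D3(BJ)/def2-SVP in the gas phase. With its second basis set, the computed figure is a barrier of 26.7 kcal/mol in electronic energy above the separated molecules at ωB97X-D/def2-TZVP//B3LYP-D3(BJ)/def2-SVP in the gas phase.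

Now the two sides of the reaction, in the same order of levels. Starting from the optimised minima, the calculation gives a -96.7 kcal/mol reaction energy in electronic energy between the separate, relaxed molecules of the two sides at B3LYP-D3(BJ)/def2-SVP in the gas phase. The first single point has a -98.9 kcal/mol reaction energy in electronic energy between the separate, relaxed molecules of the two sides at M06-2X/6-31G(d)//B3LYP-D3(BJ)/def2-SVP in the gas phase. The following pair comes to a -98.4 kcal/mol reaction energy in electronic energy between the separate, relaxed molecules of the two sides at PBE0-D3(BJ)/def2-SVP//B3LYP-D3(BJ)/def2-SVP in the gas phase and a -97.3 kcal/mol reaction energy in electronic energy between the separate, relaxed molecules of the two sides at PBE0-D3(BJ)/def2-TZVP//B3LYP-D3(BJ)/def2-SVP in the gas phase. The final pair comes to a -99.1 kcal/mol reaction energy in electronic energy between the separate, relaxed molecules of the two sides at ωB97X-D/def2-SVP//B3LYP-D3(BJ)/def2-SVP in the gas phase and a -98.6 kcal/mol reaction energy in electronic energy between the separate, relaxed molecules of the two sides at ωB97X-D/def2-TZVP//B3LYP-D3(BJ)/def2-SVP in the gas phase.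

Each barrier now stands beside the value at the geometry's own level: how far apart are they? Taking the levels in the same order, going from B3LYP-D3(BJ)/def2-SVP to M06-2X/6-31G(d)//B3LYP-D3(BJ)/def2-SVP, in electronic energy in the gas phase, moves the barrier, counted from the separated molecules, by 0.9 kcal/mol: the two values count as about the same. Next in line, going from B3LYP-D3(BJ)/def2-SVP to PBE0-D3(BJ)/def2-SVP//B3LYP-D3(BJ)/def2-SVP, in electronic energy in the gas phase, lowers the barrier, counted from the separated molecules, by 3.2 kcal/mol. With the basis set changed, going from B3LYP-D3(BJ)/def2-SVP to PBE0-D3(BJ)/def2-TZVP//B3LYP-D3(BJ)/def2-SVP, in electronic energy in the gas phase, lowers the barrier, counted from the separated molecules, by 1.1 kcal/mol. For the third functional, going from B3LYP-D3(BJ)/def2-SVP to ωB97X-D/def2-SVP//B3LYP-D3(BJ)/def2-SVP, in electronic energy in the gas phase, raises the barrier, counted from the separated molecules, by 3.4 kcal/mol. And with its second basis set, going from B3LYP-D3(BJ)/def2-SVP to ωB97X-D/def2-TZVP//B3LYP-D3(BJ)/def2-SVP, in electronic energy in the gas phase, raises the barrier, counted from the separated molecules, by 6.2 kcal/mol.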